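The forecaster thought first of how alike the two ends of this drawing should be: `CC/[N:1]=[CH:8]/[N:9](C)[C:7](C)=O>>CC[N:1](/[CH:8]=[N:9]/C)[C:7](C)=O`. As drawn, from left to right, this step is a 1,3-shift of an acyl group between the two nitrogens of an amidine.

Reading the drawing from left to right, C7, the carbonyl carbon of the acetyl group, is bonded to N9, which also bears a methyl group. N1 bears the ethyl group and is double-bonded to C8. On the right, C7 is bonded to N1, and the double bond joins C8 to N9. So C7-N1 forms and C7-N9 breaks, while N9-C8 rises to a double bond and C8-N1 drops to a single bond.

The forecaster reasoned that two nitrogens differing in their alkyl groups alone should make the step almost thermoneutral. It reasoned that this near balance should place the transition state centrally along the path. It expected the forming and breaking bonds to have nearly equal length.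

The forecaster pictured the lone pair of N1 attacking C7. It expected the carbonyl carbon to pass through a roughly tetrahedral arrangement as one nitrogen came in and the other departed. The forecaster argued that the carbonyl carbon would lose its amide conjugation on this path, and that the amidine would lose its delocalization. It judged that these losses should push the barrier up. It reasoned that the intramolecular arrangement and the good nucleophilicity of N1 should hold the barrier in check.

The forecaster assumed that both partial carbon-nitrogen bonds should lie close to one common length. It thought that ethyl on N1 should be slightly more donating, and that C7-N1 should therefore be marginally longer than C7-N9.

A synthetic chemist wants three things from the calculation: the height of the climb, the distances at the top of it, and the balance between the two nitrogens. Energy comes first. The level is ωB97M-V/def2-TZVP//B3LYP-D3(BJ)/def2-SVP in the gas phase and the energies are given in electronic energy, unless something else is named; a barrier is counted from the minimum at the reactant end of the path. Between the two ends of the drawing, the calculation finds a reaction energy of -0.3 kcal/mol in electronic energy between the minima at the two ends of the path at ωB97M-V/def2-TZVP//B3LYP-D3(BJ)/def2-SVP in the gas phase. The climb itself comes out as a 38.9 kcal/mol barrier in electronic energy above the minimum at the reactant end of the path at ωB97M-V/def2-TZVP//B3LYP-D3(BJ)/def2-SVP in the gas phase. The blind forecast of 27.0 kcal/mol for the barrier in electronic energy above the minimum at the reactant end of the path at ωB97M-V/def2-TZVP//B3LYP-D3(BJ)/def2-SVP in the gas phase came out 11.9 kcal/mol too low.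

Now the distances, beginning with the bond that breaks. The starting structure has C7-N9 measuring 1.41 Å at the reactant end of the path. The optimised structure at the top of the climb has C7-N9 measuring 1.72 Å at the transition state. The forecast of 1.96 Å for C7-N9 came out 0.24 Å too long.

The bond that forms comes next. The finished product has C7-N1 measuring 1.41 Å at the product end of the path. At the top of the climb the optimised geometry gives C7-N1 measuring 1.77 Å at the transition state. The forecast of 1.99 Å for C7-N1 came out 0.22 Å too long. C7-N9 at the transition state, 1.72 Å, is shorter than C7-N1, 1.77 Å.

That leaves the two nitrogens and the acyl carbon between them. The bond orders are of Wiberg's kind, in the IAO basis and the charges are IAO charges, at B3LYP-D3(BJ)/def2-SVP. The acyl carbon carries a charge of 0.43 e on C7 at the reactant end of the path and then a charge of 0.45 e on C7 at the transition state. The departing nitrogen carries a charge of -0.16 e on N9 at the reactant end of the path and then a charge of -0.23 e on N9 at the transition state. The incoming nitrogen carries a charge of -0.33 e on N1 at the reactant end of the path and then a charge of -0.25 e on N1 at the transition state.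

How far along the path has the reaction come at the top of the climb? Around the acyl carbon the calculation has a C7-N1 bond order of 0.54 and a C7-N9 bond order of 0.59. Within the amidine the same structure has an N9-C8 bond order of 1.45 and a C8-N1 bond order of 1.47. The forecaster's guess that the amidine would lose its delocalization does not hold at the transition state. C7-N1 has covered 48% of the way to its product bond order, and C7-N9 has covered 47% of the way to its product bond order. The two forming and breaking bonds have made 47% of their change in bond order on average. At the transition state, C7-N1 and C7-N9 are about equally far along. The blind forecast that the transition state would be central holds: this is a central transition state.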